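Let's start with what stands on the board: `COC(=O)C[C:4]#[N+:8][S-:3].C[C:9]#[C:1]C(F)(F)F>>COC(=O)C[c:4]1[n:8][s:3][c:1](C(F)(F)F)[c:9]1C`. On the left, C4 is the carbon of the triple bond to N8, and it carries a methylene group that leads on to a methyl ester. N8 bears the formal positive charge and its neighbour S3 the formal negative one. In the alkyne, C9 carries a methyl group and C1 a trifluoromethyl group. On the right, C4 is bonded to C9 and S3 to C1, and these are the two bonds that form. Reading around the product, we count a five-membered ring of three carbons, one nitrogen and one sulfur. As drawn, from left to right, this step is a 1,3-dipolar cycloaddition of a nitrile sulfide to an alkyne.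

One saddle point lies between these two ends, and we want to give its height. Before we write anything down, let's ask what the word barrier commits us to. What is our zero: the two molecules apart, or the two already in contact? How far apart do those two zeros lie? And if we keep every geometry and change only the method behind the energy, how far does the height move?

Unless something else is named, an energy here is an electronic energy at ωB97M-V/def2-TZVP on geometries from B3LYP-D3(BJ)/def2-SVP in the gas phase, and a barrier is counted from the separated molecules. On that convention, this step has a 10.6 kcal/mol barrier in electronic energy above the separated molecules at ωB97M-V/def2-TZVP//B3LYP-D3(BJ)/def2-SVP in the gas phase.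

Now look at the reactant end of the path. From there, the same saddle point carries a 20.5 kcal/mol barrier in electronic energy above the complex of the two partners at ωB97M-V/def2-TZVP//B3LYP-D3(BJ)/def2-SVP in the gas phase. What separates the two zeros at the level of the geometries? Counted from the complex of the two partners the barrier in electronic energy at B3LYP-D3(BJ)/def2-SVP in the gas phase is 13.4 kcal/mol higher than counted from the separated molecules. Keep basis-set superposition in mind: with a double-zeta basis, partners that sit close use each other's basis functions, so the complex and the saddle point both come out a few kcal/mol too low relative to the separated molecules.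

Let's turn to the second question on the board and leave the structures untouched, changing only the method. Setting the five side by side, the barrier in electronic energy above the separated molecules in the gas phase, always with the saddle point and the minima on both sides as optimised at B3LYP-D3(BJ)/def2-SVP, comes to 6.0 kcal/mol at B3LYP-D3(BJ)/def2-SVP, 14.9 kcal/mol at B3LYP/6-31G(d), 6.4 kcal/mol at B3LYP-D3(BJ)/6-31G(d), 8.5 kcal/mol at PBE0-D3(BJ)/def2-TZVP and 10.6 kcal/mol at ωB97M-V/def2-TZVP. Each of the other methods can also be held against the one that built the geometries. Taking the entry at the top of our list, in electronic energy in the gas phase, the change from B3LYP-D3(BJ)/def2-SVP to B3LYP/6-31G(d)//B3LYP-D3(BJ)/def2-SVP raises the barrier, counted from the separated molecules, by 9.0 kcal/mol. Next on the board, in electronic energy in the gas phase, the change from B3LYP-D3(BJ)/def2-SVP to B3LYP-D3(BJ)/6-31G(d)//B3LYP-D3(BJ)/def2-SVP moves the barrier, counted from the separated molecules, by 0.5 kcal/mol, which counts as about the same. And for the last of these comparisons, in electronic energy in the gas phase, the change from B3LYP-D3(BJ)/def2-SVP to PBE0-D3(BJ)/def2-TZVP//B3LYP-D3(BJ)/def2-SVP raises the barrier, counted from the separated molecules, by 2.6 kcal/mol.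

That leaves the far end of the path, where the ring stands complete. The geometry method gives a -70.4 kcal/mol reaction energy in electronic energy between the minima at the two ends of the path at B3LYP-D3(BJ)/def2-SVP in the gas phase. The step ends with a -79.9 kcal/mol reaction energy in electronic energy between the minima at the two ends of the path at ωB97M-V/def2-TZVP//B3LYP-D3(BJ)/def2-SVP in the gas phase.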